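A: Start from the drawing, `COC(OC)[C@@H:6](C)/[CH:7]=[CH:2]\[CH:8]=[CH2:9]`. C6 carries H6, a methyl group and the carbon that bears two methoxy groups. Next to it runs the chain C7, C2, C8 and the terminal methylene C9.
B: Which bonds must change to reach `COC(OC)/[C:6](C)=[CH:7]/[CH:2]=[CH:8]\[CH3:9]`?
A: H6-C6 breaks and H6-C9 forms. C6-C7 rises to a double bond, and so does C2-C8. C7-C2 drops to a single bond, and C8-C9 does likewise.
B: What would one expect for the climb, from the structures alone?
A: The forecaster pictured the hydrogen passing from one carbon to the other in a cyclic array of six atoms. It reasoned that the hydrogen would be partly detached while the new bond to carbon was only partly made. The forecaster thought that the alkyl groups on the tertiary carbon should trim the cost against an unsubstituted pentadiene.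
B: And the energy of the reaction?
A: The forecaster argued that the product should be the more stable side, since its double bonds would carry more substituents with conjugation kept. It reasoned that the retained cis double bond would take back part of that gain.
B: Fix the convention before any value.
A: Here it is: barriers are counted from the reactant at its lowest located minimum; unless something else is named they are given in electronic energy, in the gas phase, at ωB97M-V/def2-TZVP//B3LYP-D3(BJ)/def2-SVP. For this hydrogen shift the calculation finds a 37.8 kcal/mol barrier in electronic energy above the reactant at its lowest located minimum at ωB97M-V/def2-TZVP//B3LYP-D3(BJ)/def2-SVP in the gas phase.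
B: How does the forecast stand beside that?
A: On the height, the blind forecast of 33.0 kcal/mol for the barrier in electronic energy above the reactant at its lowest located minimum at ωB97M-V/def2-TZVP//B3LYP-D3(BJ)/def2-SVP in the gas phase lies 4.8 kcal/mol under the calculated value.
B: Is there another starting point for the count?
A: Yes, the path's own end, which gives a 36.8 kcal/mol barrier in electronic energy above the minimum at the reactant end of the path at ωB97M-V/def2-TZVP//B3LYP-D3(BJ)/def2-SVP in the gas phase.
B: Now the same geometries at other levels.
A: Keeping the structures of the saddle point and of the minima on both sides as B3LYP-D3(BJ)/def2-SVP gave them, the barrier in electronic energy above the reactant at its lowest located minimum in the gas phase is 34.2 kcal/mol at B3LYP-D3(BJ)/def2-SVP, 35.8 kcal/mol at B3LYP-D3(BJ)/def2-TZVP, 36.8 kcal/mol at M06-2X/6-311+G(d,p), 37.6 kcal/mol at ωB97X-D/def2-TZVP and 37.8 kcal/mol at ωB97M-V/def2-TZVP.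
B: That leaves the two sides of the reaction.
A: Between reactant and product there is a reaction energy in electronic energy between the separate, relaxed molecules of the two sides at ωB97M-V/def2-TZVP//B3LYP-D3(BJ)/def2-SVP in the gas phase that comes to -2.9 kcal/mol. The blind forecast of -5.0 kcal/mol for the reaction energy in electronic energy between the separate, relaxed molecules of the two sides at ωB97M-V/def2-TZVP//B3LYP-D3(BJ)/def2-SVP in the gas phase lies 2.1 kcal/mol under the calculated value.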